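What sits on the reacting atoms? The reaction as drawn is `Cl[c:4]1o[cH:3][cH:7][cH:5]1.Clc1ccccc1[CH:8]=[O:1]>>Clc1ccccc1[C@H:8]1[C@:4]2(Cl)O[C@@H:3]([CH:7]=[CH:5]2)[O:1]1`. C4 carries the chlorine and the oxygen of the five-membered ring, C3 carries a hydrogen and is bonded to that same ring oxygen, and C8 is the aldehyde carbon, bonded to an aryl ring with a chlorine ortho to it. Two bonds form, C4-C8 and C3-O1, and the reacting atoms make a ring of six atoms at the endo transition state. C8-O1 drops to a single bond, C4-C5 and C7-C3 drop to single bonds, and C5-C7 rises to a double bond. As drawn, from left to right, this step is a hetero-Diels-Alder reaction of a diene with a heterodienophile.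

What should this cost? The forecaster reasoned that the five-membered ring would give up its ring stabilisation and that the aldehyde would lose conjugation with its aryl ring. The forecaster judged that the chlorine on C4 would lower the electron-richness of the diene and give the carbonyl partner no help. The forecaster expected the exchange of pi bonds for sigma bonds to cancel roughly against these losses. The forecaster concluded that the step would be a demanding one and that the reaction would come out slightly downhill in electronic energy.

Which number has to be known first, and on what terms? The level is ωB97M-V/def2-TZVP//B3LYP-D3(BJ)/def2-SVP in the gas phase, the energies are given in electronic energy and a barrier is counted from the separated molecules, unless something else is named. The calculation gives a barrier of 23.6 kcal/mol in electronic energy above the separated molecules at ωB97M-V/def2-TZVP//B3LYP-D3(BJ)/def2-SVP in the gas phase. The blind forecast of 32.0 kcal/mol for the barrier in electronic energy above the separated molecules at ωB97M-V/def2-TZVP//B3LYP-D3(BJ)/def2-SVP in the gas phase came out 8.4 kcal/mol too high.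

Is a bare electronic energy the number wanted? Zero-point energy brings a barrier of 24.8 kcal/mol in electronic energy with zero-point energy above the separated molecules at ωB97M-V/def2-TZVP//B3LYP-D3(BJ)/def2-SVP in the gas phase. For enthalpy there stands a barrier of 24.1 kcal/mol in enthalpy above the separated molecules at ωB97M-V/def2-TZVP//B3LYP-D3(BJ)/def2-SVP in the gas phase. Free energy opens with a barrier of 38.5 kcal/mol in free energy (harmonic, 1 atm) above the separated molecules at ωB97M-V/def2-TZVP//B3LYP-D3(BJ)/def2-SVP in the gas phase. Low modes after Grimme means that each vibration's entropy lies between that of a harmonic oscillator and that of a free rotor, the softer vibration lying closer to the rotor, while zero-point energy and enthalpy stay harmonic. That treatment yields a barrier of 39.3 kcal/mol in free energy (low modes after Grimme, 1 atm) above the separated molecules at ωB97M-V/def2-TZVP//B3LYP-D3(BJ)/def2-SVP in the gas phase. The other standard state brings a barrier of 36.6 kcal/mol in free energy (harmonic, 1 M) above the separated molecules at ωB97M-V/def2-TZVP//B3LYP-D3(BJ)/def2-SVP in the gas phase. Combined with the low-mode treatment, it brings a barrier of 37.4 kcal/mol in free energy (low modes after Grimme, 1 M) above the separated molecules at ωB97M-V/def2-TZVP//B3LYP-D3(BJ)/def2-SVP in the gas phase.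

Does the figure hang on the functional? On the same geometries, the barrier in electronic energy above the separated molecules in the gas phase, always with the saddle point and the minima on both sides as optimised at B3LYP-D3(BJ)/def2-SVP, comes to 22.6 kcal/mol at B3LYP-D3(BJ)/def2-SVP, 22.5 kcal/mol at M06-2X/6-311+G(d,p), 21.6 kcal/mol at PBE0-D3(BJ)/def2-TZVP and 23.6 kcal/mol at ωB97M-V/def2-TZVP. Set against the geometry's own level, from B3LYP-D3(BJ)/def2-SVP to M06-2X/6-311+G(d,p)//B3LYP-D3(BJ)/def2-SVP the barrier, counted from the separated molecules, moves by 0.1 kcal/mol: the two values count as about the same; both barriers are in electronic energy in the gas phase. The third comparison runs likewise: from B3LYP-D3(BJ)/def2-SVP to PBE0-D3(BJ)/def2-TZVP//B3LYP-D3(BJ)/def2-SVP the barrier, counted from the separated molecules, moves by 1.0 kcal/mol: the two values count as about the same; both barriers are in electronic energy in the gas phase.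

What of a surrounding medium? Going from the gas phase to a conductor-like polarizable continuum model of acetonitrile at B3LYP-D3(BJ)/def2-SVP, in electronic energy, moves the barrier, counted from the separated molecules, by 0.2 kcal/mol: the two values count as about the same. A second model of acetonitrile comes next: going from the gas phase to the SMD (solvation model based on density) continuum model of acetonitrile at B3LYP-D3(BJ)/def2-SVP, in electronic energy, moves the barrier, counted from the separated molecules, by 0.2 kcal/mol: the two values count as about the same. Toluene is the other medium: going from the gas phase to a conductor-like polarizable continuum model of toluene at B3LYP-D3(BJ)/def2-SVP, in electronic energy, moves the barrier, counted from the separated molecules, by 0.1 kcal/mol: the two values count as about the same. Its second model remains: going from the gas phase to the SMD (solvation model based on density) continuum model of toluene at B3LYP-D3(BJ)/def2-SVP, in electronic energy, moves the barrier, counted from the separated molecules, by 0.5 kcal/mol: the two values count as about the same.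

Where does the step lead? The path closes with a reaction energy of 7.4 kcal/mol in electronic energy between the minima at the two ends of the path at ωB97M-V/def2-TZVP//B3LYP-D3(BJ)/def2-SVP in the gas phase. The same two minima give a reaction energy of 14.9 kcal/mol in electronic energy between the minima at the two ends of the path at B3LYP-D3(BJ)/def2-SVP in the gas phase. The relaxed molecules give a reaction energy of 1.0 kcal/mol in electronic energy between the separate, relaxed molecules of the two sides at ωB97M-V/def2-TZVP//B3LYP-D3(BJ)/def2-SVP in the gas phase. The blind forecast of -2.0 kcal/mol for the reaction energy in electronic energy between the separate, relaxed molecules of the two sides at ωB97M-V/def2-TZVP//B3LYP-D3(BJ)/def2-SVP in the gas phase came out 3.0 kcal/mol too low.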